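What could the forecaster see, and what could it not? It saw the structures, the bonds that change, the level, the medium and the question asked; it saw no number from the calculation. The step as drawn is `CC(=O)c1ccc([C@H:1]2[CH:5]=[CH:2][CH2:9][S@@:3](=O)[O:8]2)cc1>>CC(=O)c1ccc(/[CH:1]=[CH:5]/[CH:2]=[CH2:9])cc1.O=[S:3]=[O:8]`. As drawn, from left to right, this step is a retro-hetero-Diels-Alder loss of sulfur dioxide from a sultine to a diene.

Start with what the drawing settles. C1 carries an aryl ring with an acetyl group on it, and C1 is bonded to O8 and to C5. C5 and C2 share the double bond of the ring, C2 is joined to the methylene carbon C9, and C9 is bonded to S3. S3 holds a second oxygen and is bonded to O8, which closes a ring of six atoms. Going to the right of the arrow, C9-S3 and C1-O8 break, C2-C5 drops to a single bond, C5-C1 and C9-C2 rise to double bonds, and O8-S3 rises to a double bond in the free sulfur dioxide. That much needs no computer. The drawing carries no distance and no energy, so three things stay open: how far the two breaking bonds stretch at the saddle point, how high that point lies, and where it sits between the two ends.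

The forecaster pictured C1 as a benzylic centre whose bond to oxygen would be eased by the aryl ring. It pictured C9 as an unsubstituted methylene with no such help to offer. The carbon-sulfur bond was thought to be the softer of the two, and it should end up the longer one at the saddle point. The forecaster inferred the height of the barrier from the benzylic assistance at the carbon-oxygen bond. Sulfur dioxide was thought to be an excellent fragment to lose, and the conjugated diene was thought to be a favourable product. From that the forecaster concluded that the transition state should be central.

What has to be known first is whether a saddle point exists between the two sides. The calculation finds one with a single imaginary frequency of 339i cm-1, and along the path the bonds change in one stage. At this point the reacting atoms form a ring of six atoms, on the endo path.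

How far have the breaking bonds stretched there? Take the carbon-sulfur bond. The optimised reactant has C9-S3 measuring 1.85 Å at the reactant end of the path, and the saddle point has C9-S3 measuring 2.18 Å at the transition state. The forecast of 2.35 Å for C9-S3 came out 0.17 Å too long. Now the carbon-oxygen bond at C1. Here the reactant has C1-O8 measuring 1.45 Å at the reactant end of the path, and the saddle point has C1-O8 measuring 1.96 Å at the transition state. The forecast of 2.10 Å for C1-O8 came out 0.14 Å too long, which counts as a hit. And what does the motion across the saddle point do to this pair? C9-S3 makes up 31% of the stretching of the two breaking bonds in the imaginary mode, and C1-O8 makes up 69% of the stretching of the two breaking bonds in the imaginary mode.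

Distances leave the height open, and a height means nothing until its convention is stated. Here is the convention: unless something else is named, an energy here is an electronic energy at M06-2X/def2-TZVP on geometries from B3LYP-D3(BJ)/def2-SVP in the gas phase, and a barrier is counted from the reactant at its lowest located minimum. How do the two ends of the step compare? Setting one side against the other, the calculation arrives at a reaction energy in electronic energy between the separate, relaxed molecules of the two sides at M06-2X/def2-TZVP//B3LYP-D3(BJ)/def2-SVP in the gas phase that comes to 6.2 kcal/mol. Next, what can the surrounding medium do to the barrier? Going from the gas phase to the SMD (solvation model based on density) continuum model of acetonitrile at B3LYP-D3(BJ)/def2-SVP, in electronic energy, moves the barrier, counted from the reactant at its lowest located minimum, by 0.8 kcal/mol, which counts as about the same. Going from the gas phase to the SMD (solvation model based on density) continuum model of toluene at B3LYP-D3(BJ)/def2-SVP, in electronic energy, moves the barrier, counted from the reactant at its lowest located minimum, by 0.4 kcal/mol, which counts as about the same. A barrier is also only as firm as its method, so the next thing to ask is how it moves from one method to another. With the saddle point and the minima on both sides kept as optimised at B3LYP-D3(BJ)/def2-SVP, the barrier in electronic energy above the reactant at its lowest located minimum in the gas phase comes to 16.6 kcal/mol at B3LYP-D3(BJ)/def2-SVP, 11.0 kcal/mol at B3LYP-D3(BJ)/def2-TZVP, 24.1 kcal/mol at ωB97X-D/def2-SVP, 18.7 kcal/mol at ωB97X-D/def2-TZVP and 20.1 kcal/mol at M06-2X/def2-TZVP. The blind forecast of 27.0 kcal/mol for the barrier in electronic energy above the reactant at its lowest located minimum at M06-2X/def2-TZVP//B3LYP-D3(BJ)/def2-SVP in the gas phase came out 6.9 kcal/mol too high.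

One question is left: where does the saddle point sit between the two ends? Lengths alone give no position on the path, so bond orders have to be brought in. By bond order is meant the Wiberg bond order in the IAO basis, by charge the IAO charge, at B3LYP-D3(BJ)/def2-SVP. The saddle point has a C9-S3 bond order of 0.48 at the transition state and a C1-O8 bond order of 0.40. Around the carbon chain it has a C9-C2 bond order of 1.30, a C5-C1 bond order of 1.31 and a C2-C5 bond order of 1.53. Inside the leaving fragment it has an O8-S3 bond order of 1.07. What do the two breaking bonds come to as progress? C9-S3 stands at 45% of its change in bond order, and C1-O8 stands at 57% of its change in bond order. On average the two breaking bonds stand at 51% of their change in bond order, and the saddle point has a synchronicity of 0.88 at the transition state. The blind forecast that the transition state would be central holds: the saddle point is central.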